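The two partners are `[H]/[N:9]=[CH:10]/[C:8](C)=[C:7]=[NH:4]` and `O=[CH:1]O`. In the first, C7 is the middle carbon of a cumulated unit: it is doubly bonded to N4, which carries a hydrogen, and to C8, which carries a methyl group. C8 is joined to C10, and C10 is doubly bonded to N9, an imine nitrogen with one hydrogen. In the second partner, C1 bears a carbonyl oxygen, a hydroxyl group and the hydrogen H1. The product is `[H]/[N:4]=[C:7]([C:1](=O)O)/[C:8](C)=[CH:10]\[NH2:9]`. Two bonds form, C1-C7 and N9-H1, and one bond, C1-H1, breaks. Within the chain, N9-C10 drops to a single bond, C8-C10 rises to a double bond, and C7-C8 drops to a single bond. The atoms C1, H1, N9, C10, C8 and C7 make up a ring of six atoms at the transition state.

From the structures, the forecaster reasoned that the bond from C1 to H1 is strong and that breaking it should demand much of the climb. The forecaster thought that the oxygens on C1 would offset this cost only in part. It therefore expected a high barrier for an uncatalysed transfer of this kind. The forecaster argued that the stretching of C1-H1 should lead because it is the hard part, and that the closing of C1-C7 should come somewhat behind it. Both changes were expected to pass through one transition state with no intermediate. The forecaster judged that a strong driving force and a near-balanced reorganisation of the bonds should put that transition state roughly midway.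

Two conventions are needed for what follows. For the bonds, bond orders are Wiberg bond orders in the IAO basis and charges are IAO charges. For the energies, barriers are counted from the complex of the two partners; unless something else is named they are given in electronic energy, in the gas phase, at B3LYP-D3(BJ)/def2-SVP.

The place to start is the reactant end of the path, where the question is how H1 stands between C1 and N9 and how distant C1 still is from C7. In the calculation, at 3% of the stretch of the path in which the bonds change the electronic energy at B3LYP-D3(BJ)/def2-SVP in the gas phase is 10.2 kcal/mol above the complex of the two partners, with C1-C7 at 2.60 Å (bond order 0.03), N9-H1 at 1.74 Å (0.10), C1-H1 at 1.12 Å (0.80).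

Where does the top of the profile lie? The computed path places it as follows: the transition state lies at 35% of the stretch of the path in which the bonds change. On its character, the blind forecast that the transition state would be central holds: judged by how far the bond changes have come, the transition state is central. The climb to this point is a barrier in electronic energy above the complex of the two partners at B3LYP-D3(BJ)/def2-SVP in the gas phase that comes to 30.1 kcal/mol. On the same geometries, a second functional yields a barrier in electronic energy above the complex of the two partners at ωB97M-V/def2-TZVP//B3LYP-D3(BJ)/def2-SVP in the gas phase that comes to 34.2 kcal/mol. The blind forecast of 38.0 kcal/mol for the barrier in electronic energy above the complex of the two partners at B3LYP-D3(BJ)/def2-SVP in the gas phase came out 7.9 kcal/mol too high.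

Do the three bonds change as one, or in sequence? For the two bonds to H1, along the path N9-H1 and C1-H1 change together. For the carbon-carbon bond, along the path C1-C7 lags behind N9-H1. The sequence against the forecast: the blind forecast that C1-H1 would change before C1-C7 along the path holds: along the path C1-H1 changes before C1-C7. As to the form of the profile, the forecast that the path would run in one stage holds: the path runs in one stage.

What remains to inspect is the product end, where the interest shifts to the distance between C1 and C7 and to where H1 has come to rest. There, at 98% of the stretch of the path in which the bonds change the electronic energy at B3LYP-D3(BJ)/def2-SVP in the gas phase is 1.6 kcal/mol below the complex of the two partners, with C1-C7 at 1.84 Å (bond order 0.74), N9-H1 at 1.01 Å (0.89), C1-H1 at 2.21 Å (0.01).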